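I start with the drawing. The hydrogen member is `C[c:4]1[nH][c:8](N)[cH:2][cH:3]1`, the methyl member `C[c:3]1[cH:2][c:8](N)[nH][c:4]1C`. Both are five-membered rings with one nitrogen. C4 and C8 are the two carbons beside that nitrogen. C4 bears a methyl group, C8 an amino group, in both members alike. C2 and C3 are the remaining ring carbons.

What has to happen? C8-C4 forms, across the ring. The hydrogen member goes to `C[C@@]12C=C[C@]1(N)N2`, the methyl member to `CC1=C[C@@]2(N)N[C@@]12C`. Each product has a three-membered ring with the nitrogen, joined to a four-membered ring that keeps one double bond.

Now the one change. It sits on C3. C3 gets no new bond. It is the neighbour of C4, which does. I note that and move on.

What would one expect from the structures alone? The forecaster reasoned that the main cost of closing the ring would be shared by both members. It reasoned that the groups on C4 and C8 are identical, so the two barriers should be close. The forecaster argued that C3 would stay trigonal along the path, and that its methyl group would help the developing isolated double bond. It also reasoned that the two neighbouring methyl groups would move apart as C4 pyramidalizes. The forecaster expected the methyl member to have the lower barrier, with only a slight gap.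

I fix the convention: unless something else is named, an energy here is an electronic energy at ωB97M-V/def2-TZVP on geometries from B3LYP-D3(BJ)/def2-SVP in the gas phase, and a barrier is counted from the minimum at the reactant end of the path. On the direction, the blind forecast that the methyl member would have the lower barrier holds: the barrier in electronic energy above the minimum at the reactant end of the path at ωB97M-V/def2-TZVP//B3LYP-D3(BJ)/def2-SVP in the gas phase for the hydrogen member, 95.3 kcal/mol, is higher than that for the methyl member, 91.4 kcal/mol. I commit to the difference itself: the barrier in electronic energy above the minimum at the reactant end of the path at ωB97M-V/def2-TZVP//B3LYP-D3(BJ)/def2-SVP in the gas phase of the methyl member lies 3.9 kcal/mol below that of the hydrogen member. The blind forecast of 1.2 kcal/mol for the gap by which the methyl member would lie below the other, both barriers taken in electronic energy above the minimum at the reactant end of the path at ωB97M-V/def2-TZVP//B3LYP-D3(BJ)/def2-SVP in the gas phase, came out 2.7 kcal/mol too small.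

Next I look at the two transition states. About their place on the path, the transition state is early in both members. For anything electronic I need definitions: the bond orders are of Wiberg's kind, in the IAO basis and the charges are IAO charges, at B3LYP-D3(BJ)/def2-SVP. The new bond comes up at once, and with it the amino-bearing carbon: the two members are about the same in the C8-C4 distance and the charge on C8, all at the transition state. That leaves C4, the reacting carbon beside the changed position. There the calculation finds that the charge on C4 at the transition state of the hydrogen member, -0.06 e, is more positive than that at the transition state of the methyl member, -0.09 e.

Where does each step end? At the product side, the reaction energy in electronic energy between the minima at the two ends of the path at ωB97M-V/def2-TZVP//B3LYP-D3(BJ)/def2-SVP in the gas phase for the hydrogen member, 74.6 kcal/mol, is higher than that for the methyl member, 70.9 kcal/mol.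

One check remains, the geometry's own level. There the hydrogen member has a barrier for the hydrogen member of 97.2 kcal/mol in electronic energy above the minimum at the reactant end of the path at B3LYP-D3(BJ)/def2-SVP in the gas phase. The methyl member has a barrier for the methyl member of 93.5 kcal/mol in electronic energy above the minimum at the reactant end of the path at B3LYP-D3(BJ)/def2-SVP in the gas phase.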